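`N#C[C:9]1(C#N)[CH2:4][N:8]1c1ccncc1>>N#C[C-:9](C#N)[N+:8](c1ccncc1)=[CH2:4]`

`N#C[C:9]1(C#N)[CH2:4][N:8]1c1ccccc1F>>N#C[C-:9](C#N)[N+:8](c1ccccc1F)=[CH2:4]`

Read from left to right, both reactions drawn here are of one class: each is a ring opening of an aziridine to an azomethine ylide.

One swap separates the two drawings: the group on N8 is a 4-pyridyl ring in the 4-pyridyl member and a 2-fluorophenyl ring in the 2-fluorophenyl member. Everything else is shared. Each reactant is an aziridine, a three-membered ring of one nitrogen and two carbons. Ring atoms by label: N8, the methylene carbon C4, and C9, which carries two cyano groups. In the 4-pyridyl member, the pyridine nitrogen stands opposite the ring carbon bonded to N8. In the 2-fluorophenyl member, the fluorine sits on the ring carbon right next to the one bonded to N8.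

The bond changes are the same for both members. C9-C4 breaks, and no new bond forms as drawn. N8-C4 rises to a double bond, and N8 stays attached to C9. The changed group therefore sits directly on N8, a ring atom bonded to both ends of the breaking bond but itself neither end. Each product is an open-chain azomethine ylide: N8 carries a formal positive charge and the changed group, and is double-bonded to the methylene carbon C4. C9 carries a formal negative charge and both cyano groups.

Electronic energy and the level B3LYP-D3(BJ)/def2-SVP apply to every barrier here; at 1.0 kcal/mol or less a gap counts as too close to call; both media use one set of geometries, optimised in the gas phase; for either member a barrier is the height above the reactant at its lowest located minimum.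

In the gas phase the barrier is 25.2 kcal/mol for the 4-pyridyl member and 25.9 kcal/mol for the 2-fluorophenyl member, a gap of 0.7 kcal/mol: too close to call.

For the 4-pyridyl member the barrier in a conductor-like polarizable continuum model of acetonitrile is 23.1 kcal/mol, for the 2-fluorophenyl member it is 24.3 kcal/mol; the 4-pyridyl member's is the lower by 1.2 kcal/mol.

The 4-pyridyl member's barrier moves by -2.1 kcal/mol from the gas phase to the conductor-like model of acetonitrile, the 2-fluorophenyl member's by -1.6 kcal/mol; with its sign, as the 2-fluorophenyl member's barrier less the 4-pyridyl member's, the gap reads +0.7 kcal/mol and then +1.2 kcal/mol: a move of 0.5 kcal/mol.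

Among 90 counted pairs that 50 reactions of the class form, the median size of a barrier's move is 2.1 kcal/mol, that of a gap's move 0.2 kcal/mol; 0.4 kcal/mol or less is the move of eight gaps in ten; where the gap is called in the gas phase, in 16 pairs, the order holds in the conductor-like model of acetonitrile in 14, turns in none and is too close to call in 2; this pair is among those counted.

If a further pair of this class is in question, take the gap in the gas phase as the estimate of the gap in the conductor-like model of acetonitrile, usually to within 0.4 kcal/mol; a barrier by itself moves by 2.1 kcal/mol in the median, at least twice as far as a gap (0.2 kcal/mol); these numbers leave aside how near the continuum model comes to the truth.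

The gap of this pair moves by 0.5 kcal/mol, which lies beyond the 0.4 kcal/mol that covers eight cases of ten; the order of the two is too close to call in the gas phase and called in the conductor-like model of acetonitrile, with the 4-pyridyl member the lower.

How often such an estimate holds was counted on some computed cases of the class; for further cases it may hold less often.

On the same geometries the more reliable ωB97M-V/def2-TZVP gives gas-phase barriers of 33.5 kcal/mol for the 4-pyridyl member and 34.0 kcal/mol for the 2-fluorophenyl member.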